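`CC(=O)c1ccc(-c2ccc[c:4]([N:3]=[N+:2]=[N-:1])[n:8]2)cc1`

The question: what barrier does this step have in two kinds of calculation, where does it stand among the steps of its class, and what allowance belongs to a next step of that class?

An azide group sits on C4 of a pyridine ring, directly beside the ring nitrogen N8: `CC(=O)c1ccc(-c2ccc[c:4]([N:3]=[N+:2]=[N-:1])[n:8]2)cc1>>CC(=O)c1ccc(-c2ccc[c:4]3[n:3][n:2][n:1][n:8]23)cc1`. The step drawn here, read from left to right, is an azide-tetrazole ring closure.

The reactant is a pyridine with two substituents, one on each carbon flanking N8. C4 carries the open azide chain, attached through N3 and running on to N2 and then to N1; the chain is drawn with a formal positive charge on N2 and a formal negative charge on N1. The other carbon beside N8 carries a phenyl ring, and that phenyl ring bears an acetyl group para to its link to the pyridine. The remaining three carbons of the pyridine ring each bear one hydrogen, and N8 bears no substituent. The phenyl ring and the acetyl group take part in no bond change as drawn.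

One molecule enters the step and one leaves it, with the same atoms, so the two structures are isomers. The new bond is N8-N1, which joins the end of the azide chain to the ring nitrogen. C4-N3 gains double-bond character. N2-N1, drawn as a double bond in the azide, stands as a ring bond in the product. The product holds a new five-membered ring of C4, N3, N2, N1 and N8, four nitrogens and one carbon, which shares C4 and N8 with the six-membered ring. N8 now bears three ring bonds, and the formal charges of the azide are gone as drawn.

Both barriers are electronic energies in the gas phase, counted from the reactant at its lowest located minimum, on geometries from B3LYP-D3(BJ)/def2-SVP. 20.9 kcal/mol at B3LYP-D3(BJ)/def2-SVP, 19.9 kcal/mol at ωB97M-V/def2-TZVP: this step's barrier moves by -1.0 kcal/mol between the two. For that change the class's median is -0.4 kcal/mol over 355 steps computed alike; eight of ten lie between -1.0 kcal/mol and +0.8 kcal/mol; this step lies at the lower edge of that span. Between B3LYP-D3(BJ)/def2-SVP and ωB97M-V/def2-TZVP the class's median move is small, -0.4 kcal/mol: on a next step of this class computed alike it is the allowance that counts: 1.2 kcal/mol around the barrier at B3LYP-D3(BJ)/def2-SVP with the median added, as in eight of ten or more of these steps. For this step too the sum came within the allowance: 20.5 kcal/mol, 0.6 kcal/mol from its barrier at ωB97M-V/def2-TZVP.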